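In the step `C[CH2:5][NH:4][CH:3](N)[CH3:6]>>C/[CH:5]=[NH+:4]\[CH-:3]N.[CH4:6]`, the secondary amine nitrogen N4 of the reactant stands between two carbons: C5, the methylene carbon of an ethyl group, and C3, a methine carbon that also bears a primary amino group and the methyl carbon C6. What is called its class here: steps of two public data sets, computed anew, whose bonds form, break and change in order between the same elements and in the same pattern as this one's. The reactant `C[CH2:5][NH:4][CH:3]([CH3:6])N` is a single neutral, open-chain molecule with no ring and no multiple bond. Besides N4 and H5, C5 bears a second hydrogen and the terminal methyl group of the ethyl chain. Besides its two nitrogens and C6, C3 bears one hydrogen. N4 carries one hydrogen of its own. Two molecules stand on the product side, `C/[CH:5]=[NH+:4]\[CH-:3]N` and `[CH4:6]`. Two bonds break in this step, C3-C6 and C5-H5, and one bond forms, C6-H5. The methyl carbon C6 leaves C3, and the hydrogen H5 passes from C5 to C6. At the saddle point the reacting atoms C3, N4, C5, H5 and C6 form a ring of five atoms. The methyl group, capped by H5, departs as methane. In the other product, `C/[CH:5]=[NH+:4]\[CH-:3]N`, C5-N4 rises to a double bond; N4 bears a formal positive charge and C3 a formal negative charge, and the two charges sit on adjacent atoms. N4 stays joined to both carbons. The amino group on C3 and the methyl group on C5 stay in place, and none of their bonds is among those that change.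
Geometries from B3LYP-D3(BJ)/def2-SVP; on them electronic energies in the gas phase, barriers from the minimum at the reactant end of the path. At B3LYP/def2-SVP this step's barrier is 70.8 kcal/mol, at B3LYP-D3(BJ)/def2-SVP 70.8 kcal/mol: a move by 0.0 kcal/mol. For that change the class's median is -0.2 kcal/mol over 79 steps computed alike; eight of ten lie between -0.6 kcal/mol and +0.7 kcal/mol; this step lies inside that span. The class's median move, -0.2 kcal/mol, is small: what counts on a next step of this class computed alike is the allowance: the barrier at B3LYP/def2-SVP with the median added came within 0.9 kcal/mol of the barrier at B3LYP-D3(BJ)/def2-SVP in eight of ten or more of these steps. On this step itself 70.8 kcal/mol with the median added gives 70.6 kcal/mol, 0.2 kcal/mol from the 70.8 kcal/mol at B3LYP-D3(BJ)/def2-SVP: within that allowance; with nothing added the two barriers lie 0.0 kcal/mol apart; this step is one of the 79 steps counted. With the geometries unchanged, a better level, ωB97M-V/def2-TZVP, gives this step a barrier of 80.2 kcal/mol.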